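Which bonds have to be made and broken in `N#C[C:8]#[N+:6][O-:5].CO[C:4]1=[CH:3]CCC1=O>>CO[C@@:4]12C(=O)CC[C@@H:3]1[C:8](C#N)=[N:6][O:5]2`, and what does the calculation say of the barrier of this step within its class?

The step drawn here, read from left to right, is a 1,3-dipolar cycloaddition of a nitrile oxide to an alkene.

Two bonds have to be made: C8-C3 forms and O5-C4 forms. No link between two atoms is broken outright: C8-N6 drops to a double bond, and C3-C4 drops to a single bond. In the nitrile oxide, C8 carries a cyano group and is triply bonded to N6, which bears the positive formal charge, while O5 bears the negative one. The alkene is a cyclopentenone: a five-membered carbocycle in which C4, doubly bonded to C3, carries a methoxy group and is bonded to the ketone carbon, while C3 carries one hydrogen and is bonded to a ring methylene. In the product, C3, C4, O5, N6 and C8 make up a five-membered ring that shares C3 and C4 with the carbocycle. There C4 is bonded to the methoxy oxygen, O5, C3 and the ketone carbon, N6 and O5 bear no formal charge, and C3 and C4 are stereocentres as drawn.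

Every barrier is taken from the separated molecules; the structures are the gas-phase ones throughout, and a solvent model is laid on them in single-point calculations; barriers are told in electronic energy, at B3LYP-D3(BJ)/def2-SVP. This step's barrier is 5.2 kcal/mol in the gas phase and 8.3 kcal/mol in a conductor-like polarizable continuum model of acetonitrile; the shift with the change of medium is +3.1 kcal/mol. Looking at all 1,540 counted steps of this class, the median shift of the barrier is +1.6 kcal/mol; eight of ten lie between +0.8 kcal/mol and +3.0 kcal/mol; this step is one of the counted; it lies above that span. When a further step of the class is taken up, the estimate of the barrier in the conductor-like model of acetonitrile is the value in the gas phase plus 1.6 kcal/mol, the margin being 1.4 kcal/mol (so far does the span reach from its median); the margin speaks of the shift alone and leaves open whether the continuum model is right; at 1.4 kcal/mol the margin is over half of the median's 1.6 kcal/mol: the rule says which way the barrier shifts rather than how far. On the present step 5.2 kcal/mol plus 1.6 kcal/mol comes out at 6.8 kcal/mol; in the conductor-like model of acetonitrile the calculation finds 8.3 kcal/mol, and that leaves 1.5 kcal/mol, outside the margin; the barrier in the gas phase, left as it is, lies 3.1 kcal/mol from the value computed in the conductor-like model of acetonitrile.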